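Two bonds have to form in `CCC[C:9]#[N+:3][S-:6].FC(F)[C:2]#[CH:1]>>CCC[c:9]1[n:3][s:6][cH:1][c:2]1C(F)F`: C9-C2 and S6-C1. Nothing has to break. The other two bonds that change are C9-N3 and C2-C1, each drawn as a triple bond in the reactants and each a ring bond in the product.

Take the partners one at a time. The nitrile sulfide `CCC[C:9]#[N+:3][S-:6]` is a chain of three atoms, C9, N3 and S6, with a propyl group on C9, a formal positive charge on N3 and a formal negative charge on S6. N3 stands in the middle of that chain, bonded to both C9 and S6, and the two ends are C9 and S6. The alkyne `[CH:1]#[C:2]C(F)F` offers two carbons: C1 carries a hydrogen, and C2 carries the difluoromethyl group.

Now follow each end atom through to the product. C9 has N3 and the propyl carbon as its neighbours in the reactant, and in the product C2 stands beside them as its third. S6 has N3 as its one neighbour in the reactant, and in the product C1 is its second. C1 keeps its hydrogen and C2 keeps the difluoromethyl group, each with one new neighbour from the chain.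

Three atoms from one partner and two from the other make up the five-membered ring of `CCC[c:9]1[n:3][s:6][cH:1][c:2]1C(F)F`, which runs C9, N3, S6, C1, C2 and back to C9. The propyl and difluoromethyl groups end up on neighbouring ring carbons, and no atom of the product bears a formal charge.

How high is the saddle point on the way from the complex of the two partners to this ring?

Energies are electronic, at B3LYP-D3(BJ)/def2-SVP; the barrier is counted from the complex of the two partners; each number in a solvent rests on single points at the gas-phase geometries and is set against the gas phase; 0.5 kcal/mol or less counts as about the same. The calculation gives this step a barrier of 10.0 kcal/mol in the gas phase. With the conductor-like model, acetonitrile raises the barrier by 1.7 kcal/mol; toluene raises it by 0.9 kcal/mol. With SMD, acetonitrile raises the barrier by 1.8 kcal/mol; toluene raises it by 1.2 kcal/mol. Which of the two continuum models is used, the conductor-like one or SMD, moves the barrier by no more than 0.5 kcal/mol for either solvent. The propyl group on C9 and the difluoromethyl group on C2 stay attached as drawn on both sides of the reaction. The charges are IAO charges. The labelled atoms are C9, the nitrile carbon bearing the propyl group, N3 and S6 of the same chain, and C1 and C2 of the alkyne; C9-C2 and S6-C1 form between them, and C9-N3 and C2-C1 go from drawn triple bonds to ring bonds. At the transition state the labelled atoms bear about as much charge, signs aside, as at the reactant end of the path. Of every 100 steps computed alike whose labelled atoms bear about as much charge, signs aside, at the transition state, acetonitrile in the conductor-like model lowers the barrier in 48, leaves it about the same in 35 and raises it in 17: this step is one of the 17 with the higher barrier; in SMD acetonitrile raises this step's barrier.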